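How high is the barrier of this step, when one saddle point can carry several numbers?

Let us look at the structures first. The step as drawn is `C1C(CCC(=C)C1)c1cc(/[CH:7]=[N:2]\c2ccc(cc2)F)c(cc1)O.[N:5]1([C@@H](CCC1)[C:3](=O)[OH:9])/[CH:8]=[CH:6]\C>>C1C[C@H](/[N+:5](C1)=[CH:8]/[C@@H:6]([C@@H:7](c1cc(C2CCC(=C)CC2)ccc1O)[NH:2]c1ccc(F)cc1)C)[C:3](=O)[O-:9]`. As drawn, the step is an addition of a proline enamine to an imine.

C7 carries a hydrogen and an aryl ring, and the ring carbon next to the one bonded to C7 bears a hydroxyl group. N2, doubly bonded to C7, bears a fluorophenyl group. C6 carries a methyl group and is doubly bonded to C8, and C8 is bonded to the ring nitrogen N5. The ring carbon next to N5 bears the carboxylic acid group, with C3 as its carbon and H9 on O9. Between the two sides, C7-C6 forms, N2-H9 forms and H9-O9 breaks. C8-C6 becomes single, C7-N2 turns into a single bond, and N5-C8 turns into a double bond. In the product N5 carries a positive formal charge and O9 a negative one.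

What barrier would one expect from that? The forecaster reasoned that the contact between acid and imine and the attraction between the two large partners should pay for part of the cost of the addition. It also assumed that the cis forms of both partners would raise the reference energy and trim the barrier.

Now for the numbers. The measure is gas-phase electronic energy, from the separate molecules, save where noted. Both geometries and energies were taken from OrbMol v2, which is a neural network potential. The computation yields a 6.3 kcal/mol barrier in electronic energy above the separate molecules. The blind guess of 4.0 kcal/mol for the barrier in electronic energy above the separated molecules lies 2.3 kcal/mol under the calculated value. The path began from one starting conformer.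

Next comes the kind of energy. The treatment of low modes after Grimme gives each vibration an entropy between that of a harmonic oscillator and that of a free rotor, closer to the rotor the softer the vibration, while zero-point energy and enthalpy stay harmonic. On the scale of free energy (low modes treated after Grimme, 298 K, 1 atm), the barrier counted from the separated molecules lies 16.1 kcal/mol higher than in electronic energy. The saddle point then carries a 22.4 kcal/mol barrier in free energy above the isolated molecules.

Two partners also offer two zeros for the count. The electronic barrier is 12.0 kcal/mol higher from the two partners' complex than from the separate molecules. That count gives an 18.3 kcal/mol barrier in electronic energy above the complex of the two partners. Its free-energy counterpart comes to a 20.1 kcal/mol barrier in free energy above the two partners' complex.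

What should the step release? The forecaster reasoned that a carbon-carbon sigma bond would replace a pi bond and that the cis partners would give up their extra energy. It expected a cost for the separated charges, offset by tight contact between them and by contacts of the new amine hydrogen and the phenol hydroxyl group with the carboxylate. It also counted the association of the two partners and expected a downhill step.

Finally, the product side. The step shows a -0.4 kcal/mol reaction energy in electronic energy from one end of the path to the other (counted from the reactants' complex, not from the separate molecules). It also shows a -12.4 kcal/mol reaction energy in electronic energy between the separated, relaxed molecules of the two sides. The blind forecast of -17.0 kcal/mol for the reaction energy in electronic energy between the separate, relaxed molecules of both sides lies 4.6 kcal/mol under the calculated value. The potential stands in for ωB97M-V/def2-TZVPD. To match DFT on similar steps, the energy of the saddle point was lowered by three tenths of a kcal/mol.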